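The question is what the boat transition state of the step below looks like and how high it lies. The forecaster could see the structures, the bonds that change, the level, the medium and what was asked, and it could see no number of the calculation. The step is `C[C:5]([O:4][C@H:2](c1ccc(C#N)cc1)[CH:7]=[CH2:1])=[CH2:6]>>C[C:5](=[O:4])[CH2:6][CH2:1]/[CH:7]=[CH:2]\c1ccc(C#N)cc1`. The step drawn here, read from left to right, is a Claisen-type [3,3]-sigmatropic rearrangement of an allyl vinyl or allyl aryl ether, sulfide or amine.

On the left, O4 links two carbon fragments. C5 carries a methyl group and is double-bonded to its methylene end, C6. C2 carries a hydrogen, an aryl ring with a cyano group in the para position, and a vinyl unit made of C7 and its methylene end, C1. On the right, C5 is a ketone carbon that still holds its methyl group, and a chain runs from it through C6 and C1 to C7. C7 is double-bonded to C2, and the alkene is drawn cis. C6-C1 forms and O4-C2 breaks. C5-O4 rises to a double bond, and so does C2-C7. C6-C5 drops to a single bond, and so does C7-C1. The reacting atoms form a ring of six atoms at the transition state, and this path is the boat, in which they lie roughly as in the boat form of cyclohexane and not as in its chair form.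

The forecaster reasoned that eclipsing in the boat would add to the barrier. It thought the methyl group on C5 would help the developing carbonyl and trim the barrier slightly. The forecaster argued that the aryl group on C2 would have the strongest effect because it should stabilize partial positive and radical character at that carbon. It expected the para cyano group to work against this benzylic help and to leave the barrier a bit higher than for a plain aryl ring. The forecaster inferred a single figure for the barrier from these effects. It expected O4-C2 to be well stretched at the transition state. It expected C6-C1 to be still long there. The forecaster judged that a breaking bond in advance of a lagging forming bond would make the transition state central.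

Now the optimised structures. The carbon-oxygen bond that breaks opens with an O4-C2 distance of 1.43 Å at the reactant end of the path and stands at an O4-C2 distance of 1.97 Å at the transition state. The forecast of 2.02 Å for O4-C2 is 0.05 Å longer than the calculated value and counts as a hit. The new carbon-carbon bond is a C6-C1 distance of 1.54 Å at the product end of the path, and the saddle point has a C6-C1 distance of 2.48 Å at the transition state. The forecast of 2.35 Å for C6-C1 is 0.13 Å shorter than the calculated value and counts as a hit.

How far have the bonds come? Charges are IAO charges and bond orders are Wiberg bond orders in the IAO basis, at B3LYP-D3(BJ)/def2-SVP. The saddle point carries an O4-C2 bond order of 0.39 at the transition state and a C6-C1 bond order of 0.26. On the side of the future ketone stand a C5-O4 bond order of 1.35 and a C6-C5 bond order of 1.51. On the side of the future alkene stand a C2-C7 bond order of 1.33 and a C7-C1 bond order of 1.59. O4-C2 has made 58% of its change in bond order, and C6-C1 has made 26% of its change in bond order. On average the two forming and breaking bonds stand at 42% of their change in bond order. The same structure has a synchronicity of 0.62 at the transition state. The blind forecast that the transition state would be central holds: the transition state is central. The path runs in one stage.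

What remains is the energy. Unless the sentence names something else, read every energy as electronic energy at ωB97M-V/def2-TZVP on geometries from B3LYP-D3(BJ)/def2-SVP in the gas phase and every barrier as measured from the reactant at its lowest located minimum. The step as a whole comes with a -20.9 kcal/mol reaction energy at ωB97M-V/def2-TZVP//B3LYP-D3(BJ)/def2-SVP in the gas phase, in electronic energy, between the reactant and the product, each at its lowest located minimum. How much does the medium move the climb? At B3LYP-D3(BJ)/def2-SVP, in electronic energy, the SMD (solvation model based on density) continuum model of acetonitrile in place of the gas phase moves the barrier, counted from the reactant at its lowest located minimum, by 0.3 kcal/mol: the two values count as about the same. At B3LYP-D3(BJ)/def2-SVP, in electronic energy, the SMD (solvation model based on density) continuum model of toluene in place of the gas phase moves the barrier, counted from the reactant at its lowest located minimum, by 0.6 kcal/mol: the two values count as about the same. For the height in the gas phase, keeping the structures of the saddle point and of the minima on both sides as B3LYP-D3(BJ)/def2-SVP gave them, the barrier in electronic energy above the reactant at its lowest located minimum in the gas phase is 28.1 kcal/mol at B3LYP-D3(BJ)/def2-SVP, 28.8 kcal/mol at B3LYP/6-31G(d), 30.5 kcal/mol at PBE0-D3(BJ)/def2-TZVP, 34.6 kcal/mol at ωB97X-D/def2-TZVP and 35.3 kcal/mol at ωB97M-V/def2-TZVP. The blind forecast of 31.0 kcal/mol for the barrier in electronic energy above the reactant at its lowest located minimum at ωB97M-V/def2-TZVP//B3LYP-D3(BJ)/def2-SVP in the gas phase lies 4.3 kcal/mol under the calculated value.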